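In `Cl[C:9]#[N+:8][O-:7]`, a chlorine atom sits on C9, which is triply bonded to N8; N8 carries the formal positive charge and the terminal O7 the formal negative charge. In `C=CCOC(=O)[CH:6]=[CH2:3]`, allyl acrylate, the ester group sits on C6 of the double bond C6-C3, and C3 is a terminal methylene carbon bearing two hydrogens. The reaction as drawn is `Cl[C:9]#[N+:8][O-:7].C=CCOC(=O)[CH:6]=[CH2:3]>>C=CCOC(=O)[C@@H:6]1[C:9](Cl)=[N:8][O:7][CH2:3]1`. As drawn, from left to right, this step is a 1,3-dipolar cycloaddition of a nitrile oxide to an alkene. The two reacting ends of the nitrile oxide are C9 and O7, and the two reacting carbons of the acrylate are C6 and C3. The pairing as drawn joins the chlorine-bearing carbon to the ester-bearing carbon, where C9-C6 forms, and the oxygen end to the methylene end, where O7-C3 forms. In the same step C9-N8 drops to a double bond and C6-C3 drops to a single bond. The allyl part of the ester is drawn unchanged on both sides: its terminal double bond and its link through oxygen to the carbonyl carbon stay as they are, so the product still holds one alkene. At the saddle point the reacting atoms form a ring of five atoms, and in this structure the ester carbonyl group is s-trans to the reacting double bond C6-C3. The product carries a new five-membered ring of C6, C9, N8, O7 and C3, and the formal charges of N8 and O7 are gone. In that ring C9 bears the chlorine, C6 bears the ester group and one hydrogen as a stereocentre of defined configuration, and C3 is a methylene carbon bound to O7. Both barriers are electronic energies in the gas phase, counted from the complex of the two partners, on geometries from B3LYP-D3(BJ)/def2-SVP. The two molecules first bind to a complex that lies 8.1 kcal/mol below them at B3LYP-D3(BJ)/def2-SVP; from the separated molecules the saddle point stands at 1.6 kcal/mol: the barriers here count from the complex, where the climb starts. Keep basis-set superposition in mind: with a double-zeta basis, partners that sit close use each other's basis functions, so the complex and the saddle point both come out a few kcal/mol too low relative to the separated molecules. At B3LYP-D3(BJ)/def2-SVP this step's barrier is 9.7 kcal/mol, at ωB97M-V/def2-TZVP 12.3 kcal/mol: a move by +2.6 kcal/mol. For that change the class's median is +2.7 kcal/mol over 1,474 steps computed alike; eight of ten lie between +1.7 kcal/mol and +3.5 kcal/mol; this step lies inside that span. Add the class's median to a barrier at B3LYP-D3(BJ)/def2-SVP: in eight of ten or more of these steps the sum lay within 1.0 kcal/mol of the barrier at ωB97M-V/def2-TZVP; on a next step of the class allow for as much. On this step itself 9.7 kcal/mol with the median added gives 12.4 kcal/mol, 0.1 kcal/mol from the 12.3 kcal/mol at ωB97M-V/def2-TZVP: within that allowance; with nothing added the two barriers lie 2.6 kcal/mol apart; this step is itself among the 1,474 steps counted.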